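`C[CH:4]=[O:8].C[C:7]#[C:1]N`

Look with me at the bonds that have to be made. C4-C1 forms, and O8-C7 forms. The two partners are the aldehyde `C[CH:4]=[O:8]` and the amino-substituted alkyne `C[C:7]#[C:1]N`. In the aldehyde C4 carries a methyl group and is doubly bonded to O8; in the alkyne C7 carries a methyl group and C1 the amino group.

What happens to the bonds that were already there? C4-O8 drops to a single bond as drawn, and the triple bond of the alkyne is drawn as a double bond in the product `C[C:7]1=[C:1](N)[C@H:4](C)[O:8]1`. Count the atoms of the product ring yourself: two carbons from the alkyne, one carbon and one oxygen from the aldehyde.

And at the saddle point? There the reacting atoms C1, C4, O8 and C7 form a ring of four atoms.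

Now you need an energy, and an energy needs a convention. For everything that comes next, the level is B3LYP-D3(BJ)/def2-SVP in the gas phase and the energies are given in electronic energy, unless something else is named; a barrier is counted from the separated molecules. The saddle point and the minima on both sides were optimised at B3LYP-D3(BJ)/def2-SVP, and every other level is a single point on those structures.

How high is the barrier, and how does the number differ from one level to another? Computed on those structures, the barrier in electronic energy above the separated molecules in the gas phase, always with the saddle point and the minima on both sides as optimised at B3LYP-D3(BJ)/def2-SVP, comes to 49.9 kcal/mol at B3LYP-D3(BJ)/def2-SVP, 54.8 kcal/mol at B3LYP/def2-SVP, 55.0 kcal/mol at M06-2X/def2-TZVP and 51.8 kcal/mol at ωB97M-V/def2-TZVP.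

What does the dispersion term do within the pair that shares a basis set? Here at B3LYP-D3(BJ)/def2-SVP, in electronic energy, the D3(BJ) dispersion term lowers the barrier, counted from the separated molecules, by 4.9 kcal/mol.

Then you can turn to the shifts against the level of the geometry, one level after another. For the M06-2X single point, in electronic energy in the gas phase, the change from B3LYP-D3(BJ)/def2-SVP to M06-2X/def2-TZVP//B3LYP-D3(BJ)/def2-SVP raises the barrier, counted from the separated molecules, by 5.1 kcal/mol. For the remaining level, in electronic energy in the gas phase, the change from B3LYP-D3(BJ)/def2-SVP to ωB97M-V/def2-TZVP//B3LYP-D3(BJ)/def2-SVP raises the barrier, counted from the separated molecules, by 1.9 kcal/mol.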